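`COC[N:6]=[N+:1]=[N-:4].CCO[C:3](C)=[CH2:2]`

When you say "the barrier" of this step, is that one number?

Begin with the ring of five atoms in which the bonds change, N6, N1, N4, C2 and C3, in this reaction: `COC[N:6]=[N+:1]=[N-:4].CCO[C:3](C)=[CH2:2]>>CCO[C@:3]1(C)[N:6](COC)[N:1]=[N:4][CH2:2]1`. As drawn, from left to right, this step is a 1,3-dipolar cycloaddition of an azide to an alkene. N6, the azide nitrogen that carries the methoxymethyl group, bonds to C3, the alkene carbon that bears the ethoxy and methyl groups. N4, the far end of the azide, bonds to the methylene end C2. In the same step, C3-C2 drops to a single bond, and N6-N1 drops to a single bond.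

So how high is the pass between these molecules and the ring? And how does its height respond when we change the kind of energy or the level of theory?

We need a convention before any figure: unless something else is named, barriers are counted from the separated molecules and given in electronic energy, in the gas phase, at ωB97M-V/def2-TZVP//B3LYP-D3(BJ)/def2-SVP. On that footing, the calculation finds a 22.4 kcal/mol barrier at ωB97M-V/def2-TZVP//B3LYP-D3(BJ)/def2-SVP in the gas phase, in electronic energy, above the separated molecules.

Now go through the kinds of energy, one at a time. Zero-point energy is the energy of vibration that a molecule keeps even in its lowest vibrational state. With that term in the count, the same saddle point has a 23.8 kcal/mol barrier at ωB97M-V/def2-TZVP//B3LYP-D3(BJ)/def2-SVP in the gas phase, in electronic energy with zero-point energy, above the separated molecules. The matching shift at the geometry's own level is this: the barrier, counted from the separated molecules, rises by 1.4 kcal/mol when electronic energy with zero-point energy takes the place of electronic energy at B3LYP-D3(BJ)/def2-SVP in the gas phase.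

Enthalpy is the next kind, and for it the saddle point has a 23.0 kcal/mol barrier at ωB97M-V/def2-TZVP//B3LYP-D3(BJ)/def2-SVP in the gas phase, in enthalpy, above the separated molecules. Its shift takes the same form: the barrier, counted from the separated molecules, moves by 0.6 kcal/mol when enthalpy takes the place of electronic energy at B3LYP-D3(BJ)/def2-SVP in the gas phase: the two values count as about the same.

Free energy comes next, with a 37.8 kcal/mol barrier at ωB97M-V/def2-TZVP//B3LYP-D3(BJ)/def2-SVP in the gas phase, in free energy (harmonic, 1 atm), above the separated molecules. The treatment of the low modes is a further choice, and it gives a 38.1 kcal/mol barrier at ωB97M-V/def2-TZVP//B3LYP-D3(BJ)/def2-SVP in the gas phase, in free energy (low modes after Grimme, 1 atm), above the separated molecules. The standard state is one more choice. With the harmonic treatment the figure becomes a 35.9 kcal/mol barrier at ωB97M-V/def2-TZVP//B3LYP-D3(BJ)/def2-SVP in the gas phase, in free energy (harmonic, 1 M), above the separated molecules. With the low-mode treatment it becomes a 36.2 kcal/mol barrier at ωB97M-V/def2-TZVP//B3LYP-D3(BJ)/def2-SVP in the gas phase, in free energy (low modes after Grimme, 1 M), above the separated molecules.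

Now keep the geometries and change the level of theory. Side by side, the barrier in electronic energy above the separated molecules in the gas phase, always with the saddle point and the minima on both sides as optimised at B3LYP-D3(BJ)/def2-SVP, comes to 13.8 kcal/mol at B3LYP-D3(BJ)/def2-SVP, 12.4 kcal/mol at B3LYP-D3(BJ)/6-31G(d), 21.0 kcal/mol at M06-2X/6-311+G(d,p), 19.6 kcal/mol at PBE0-D3(BJ)/def2-TZVP and 22.4 kcal/mol at ωB97M-V/def2-TZVP. Taken in turn, with B3LYP-D3(BJ)/def2-SVP as the reference, B3LYP-D3(BJ)/6-31G(d)//B3LYP-D3(BJ)/def2-SVP gives a barrier, counted from the separated molecules, that is 1.4 kcal/mol lower, in electronic energy in the gas phase. Then, with B3LYP-D3(BJ)/def2-SVP as the reference, M06-2X/6-311+G(d,p)//B3LYP-D3(BJ)/def2-SVP gives a barrier, counted from the separated molecules, that is 7.2 kcal/mol higher, in electronic energy in the gas phase. And with B3LYP-D3(BJ)/def2-SVP as the reference, PBE0-D3(BJ)/def2-TZVP//B3LYP-D3(BJ)/def2-SVP gives a barrier, counted from the separated molecules, that is 5.8 kcal/mol higher, in electronic energy in the gas phase.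

Where does the step lead? It closes the five-membered ring of `CCO[C@@]1(C)CN=NN1COC`. The step has a -17.7 kcal/mol reaction energy at B3LYP-D3(BJ)/def2-SVP in the gas phase, in electronic energy, between the minima at the two ends of the path. It also has a -22.0 kcal/mol reaction energy at ωB97M-V/def2-TZVP//B3LYP-D3(BJ)/def2-SVP in the gas phase, in electronic energy, between the minima at the two ends of the path.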